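As drawn, the reactant `C/[CH:5]=[C:2](N)\[C:3](C)=[CH:9]/O` is an open chain of four reacting carbons, C9, C3, C2 and C5. C9 carries a hydroxyl group and a hydrogen. C3 carries a methyl group, C2 an amino group, and C5 a methyl group and a hydrogen. With labels the step is `C[C:3](=[CH:9]/O)/[C:2](N)=[CH:5]\C>>C[C:3]1=[C:2](N)[CH:5](C)[CH:9]1O`. The two ends of the chain become joined: C9-C5 forms. In the drawn structures C3-C9 drops to a single bond, C2-C5 drops to a single bond, and C2-C3 rises to a double bond. The product `CC1=C(N)C(C)C1O` is a ring of four carbons in which the amino group stays on the ring double bond, while the hydroxyl group now stands on a saturated carbon.

From the structures alone, the forecaster reasoned that the step is an electrocyclic ring closure with no further bond made or broken. It should therefore pass through a single transition state, and the forecaster expected no intermediate on the way. The forecaster argued that exchanging a conjugated diene for a small ring costs energy, and it reasoned that the substituents would soften the barrier only slightly. The forecaster concluded that the intrinsic cost of closing the ring would decide the height of the barrier. The forecaster inferred from the energetic cost of the closure that the transition state should look like the ring, with the ends already close.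

Two conventions are needed for what the calculation adds. On energies, barriers are counted from the minimum at the reactant end of the path; unless something else is named they are given in electronic energy, in the gas phase, at B3LYP-D3(BJ)/def2-SVP. On bonding, by bond order is meant the Wiberg bond order in the IAO basis, by charge the IAO charge.

The quantity to watch along the path is the distance between the two chain ends. In the opening part of the stretch, at 25% of the stretch of the path in which the bonds change the electronic energy at B3LYP-D3(BJ)/def2-SVP in the gas phase is 38.9 kcal/mol above the minimum at the reactant end of the path, with C9-C5 at 2.58 Å (bond order 0.18). The next question is where the top of the profile lies and how high it is. The saddle point, whose reacting atoms form a ring of four atoms, corresponds to a barrier in electronic energy above the minimum at the reactant end of the path at B3LYP-D3(BJ)/def2-SVP in the gas phase that comes to 51.3 kcal/mol. A single-point energy on the same geometry yields a barrier in electronic energy above the minimum at the reactant end of the path at ωB97M-V/def2-TZVP//B3LYP-D3(BJ)/def2-SVP in the gas phase that comes to 53.6 kcal/mol. Regarding the height, the blind forecast of 40.0 kcal/mol for the barrier in electronic energy above the minimum at the reactant end of the path at B3LYP-D3(BJ)/def2-SVP in the gas phase came out 11.3 kcal/mol too low. On the location of the saddle point, the transition state lies at 55% of the stretch of the path in which the bonds change. The blind forecast that the transition state would be late does not hold: judged by how far the bond changes have come, the transition state is central.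

What remains is the product side, where the new bond of the ring can be inspected close to the end of the stretch: at 96% of the stretch of the path in which the bonds change the electronic energy at B3LYP-D3(BJ)/def2-SVP in the gas phase is 27.1 kcal/mol above the minimum at the reactant end of the path, with C9-C5 at 1.76 Å (bond order 0.87). As to the form of the profile between the two ends, the blind forecast that the path would run in one stage holds: the path runs in one stage.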